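Question: which bonds change in this step, what barrier does the calculation give for it, and what is to be allowed for on a next step of its class? In `O=[c:7]1[o:8][c:2](-c2ccc(-c3ccccn3)cc2)[n:4][s:1]1>>O=[C:7]=[O:8].c1ccc(-c2ccc([C:2]#[N+:4][S-:1])cc2)nc1`, the ring carbon C7 carries a carbonyl oxygen and stands between S1 and O8, while the ring carbon C2 stands between O8 and N4 and carries a benzene ring. That benzene ring bears, para to C2, a pyridine ring joined through the carbon next to the pyridine nitrogen. The step drawn here, read from left to right, is a loss of carbon dioxide from a 1,3,4-oxathiazol-2-one to a nitrile sulfide.

The reactant is a single molecule built on a five-membered ring of two carbons, one nitrogen, one oxygen and one sulfur, in the sequence C7, O8, C2, N4, S1. No ring atom of this five-membered ring bears hydrogen. The benzene and pyridine rings hold no labelled atom, and none of their bonds changes.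

Two bonds break, C2-O8 and S1-C7, both of them bonds of the five-membered ring. The ring therefore opens at two places and divides into a two-atom part, C7 with O8, and a three-atom part, C2 with N4 and S1. No bond forms in this step; two of the remaining bonds change order. C7-O8 rises to a double bond, and with the carbonyl oxygen still on C7 the two-atom part leaves as carbon dioxide. C2-N4 becomes a triple bond in the other product, an open chain in which C2 keeps the benzene ring, N4 bears a formal positive charge and S1, bonded to N4 alone, ends the chain with a formal negative charge.

Both barriers are electronic energies in the gas phase, counted from the reactant at its lowest located minimum, on geometries from B3LYP-D3(BJ)/def2-SVP. At B3LYP-D3(BJ)/def2-SVP this step's barrier is 33.4 kcal/mol, at B3LYP-D3(BJ)/def2-TZVP 32.7 kcal/mol: a move by -0.7 kcal/mol. In its class, 97 steps computed alike, the same change comes to -0.6 kcal/mol in the median and to between -0.8 kcal/mol and -0.3 kcal/mol in eight of ten: this step lies inside that span. For a next step of this class computed alike: add the class's median to the barrier at B3LYP-D3(BJ)/def2-SVP and allow for 0.3 kcal/mol: so near the sum came to the barrier at B3LYP-D3(BJ)/def2-TZVP in eight of ten or more of these steps. On this step itself 33.4 kcal/mol with the median added gives 32.8 kcal/mol, 0.1 kcal/mol from the 32.7 kcal/mol at B3LYP-D3(BJ)/def2-TZVP: within that allowance. On the same geometries the more reliable ωB97M-V/def2-TZVP gives this step a barrier of 41.0 kcal/mol.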